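`C[n:9]1[n:7][c:8](-c2cccc(Cl)c2)[o:6][c:3]1=O`

C8-O6 and N9-C3 are the two bonds to be broken in `C[n:9]1[n:7][c:8](-c2cccc(Cl)c2)[o:6][c:3]1=O>>C[N-:9][N+:7]#[C:8]c1cccc(Cl)c1.O=[C:3]=[O:6]`, and no new pair of atoms is joined.

As drawn, from left to right, this step is a loss of carbon dioxide from a 1,3,4-oxadiazol-2(3H)-one to a nitrile imine.

What is the reactant? It is a neutral five-membered ring that holds two nitrogen atoms, one oxygen atom and two carbon atoms. Read by labels, the ring runs N9, N7, C8, O6, C3 and back to N9. N7 and C8 share a double bond, and N7 carries no substituent.

What sits on the reacting atoms? N9 bears a methyl group. C3 lies between N9 and O6 and bears a carbonyl oxygen outside the ring. C8 bears an aryl group, a phenyl ring with a chlorine atom meta to the link to C8. The methyl group and the aryl group stand outside the list of changing bonds.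

What leaves the ring? C3 and O6 depart as one unit, with the carbonyl oxygen still on C3. C3-O6 rises to a double bond, and C3 now bears two carbon-oxygen double bonds.

What remains? An open chain of C8, N7 and N9 remains, with the aryl group at one end and the methyl group at the other. C8-N7 rises to a triple bond. N7 now carries a formal positive charge and N9 a formal negative charge, and the molecule as a whole is neutral.

Barriers from the reactant at its lowest located minimum, in electronic energy, in the gas phase, on geometries optimised at B3LYP-D3(BJ)/def2-SVP.

Between M06-2X/def2-TZVP and ωB97M-V/def2-TZVP this step's barrier moves by +1.4 kcal/mol: from 60.6 kcal/mol to 62.0 kcal/mol.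

Over 54 steps of the class, computed alike, that change has a median of +0.7 kcal/mol; its middle eight tenths run from +0.5 kcal/mol to +1.4 kcal/mol: this step lies at the upper edge of that span.

A next step of this class computed alike: its barrier at M06-2X/def2-TZVP plus the class's median, give or take 0.7 kcal/mol, is what to expect at ωB97M-V/def2-TZVP: it held in eight of ten or more of these steps.

This step's own sum, 61.3 kcal/mol, misses its barrier at ωB97M-V/def2-TZVP by 0.7 kcal/mol: within the allowance; taken as it is, the barrier at M06-2X/def2-TZVP misses that at ωB97M-V/def2-TZVP by 1.4 kcal/mol; this step is one of the 54 steps counted.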